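`C=CC[N+:2](=[CH2:9])[O-:4].C1CC1[CH:7]=[CH2:6]>>C=CC[N:2]1[CH2:9][CH2:6][C@H:7](C2CC2)[O:4]1`

`C=CC[N+:2](=[CH2:9])[O-:4].COC[CH:7]=[CH2:6]>>C=CC[N:2]1[CH2:9][CH2:6][C@H:7](COC)[O:4]1`

Each of the two reactions drawn here, read from left to right, is a 1,3-dipolar cycloaddition of a nitrone to an alkene.

The single change between the two structures is the group on C7: the cyclopropyl member has a three-membered carbon ring joined to C7 through one ring carbon, and the methoxymethyl member has a methylene carbon on C7 that bears a methoxy oxygen. In each alkene, C7 also holds one hydrogen and is double-bonded to the terminal methylene carbon C6. The partner in both members is one and the same nitrone. Its N2 carries a positive formal charge and is bonded to O4, which carries a negative one, and to the methylene carbon C9 through a double bond; an allyl group on N2 stands outside the reacting atoms and keeps its own double bond. In both members C9-C6 forms and O4-C7 forms. C9-N2 drops to a single bond, and C6-C7 drops to a single bond. The varied group thus stands directly on an atom that gains a bond. Each product is a neutral, saturated five-membered ring, an isoxazolidine, made up of N2, C9, C6, C7 and O4, with N2 and O4 still bonded to each other and C7 a stereocentre as drawn.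

At 1.0 kcal/mol or less a gap counts as too close to call; all barriers here are electronic energies from one level, B3LYP-D3(BJ)/def2-SVP; the zero of both barriers is the separated molecules; each structure is the one optimised in the gas phase, with the solvent model added by a single-point calculation.

In the gas phase the calculation gives 6.4 kcal/mol for the cyclopropyl member and 5.3 kcal/mol for the methoxymethyl member, a gap of 1.1 kcal/mol with the methoxymethyl member as the lower.

The barriers in a conductor-like polarizable continuum model of acetonitrile are 9.0 kcal/mol for the cyclopropyl member and 8.1 kcal/mol for the methoxymethyl member; with 0.9 kcal/mol between the two, the barriers are too close to call.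

The cyclopropyl member's barrier moves by +2.6 kcal/mol from the gas phase to the conductor-like model of acetonitrile, the methoxymethyl member's by +2.8 kcal/mol; the gap, the methoxymethyl member's barrier less the cyclopropyl member's, goes from -1.1 kcal/mol to -0.9 kcal/mol: a move of 0.2 kcal/mol.

Over 161 counted pairs, made of 208 reactions of this class, a barrier's move has a median size of 2.9 kcal/mol, a gap's move one of 0.4 kcal/mol, and eight of ten gaps move by no more than 1.0 kcal/mol; counted over the 97 pairs whose gap is called in the gas phase: the same order in the conductor-like model of acetonitrile in 78, the other order in 2, too close to call in 17; the count takes in this pair too.

When a further pair of the class is taken up, the gap in the conductor-like model of acetonitrile is estimated as the gap in the gas phase, plus or minus 1.0 kcal/mol in eight cases of ten; against a gap's 0.4 kcal/mol, a barrier's own median move is 2.9 kcal/mol: twice as much or more; what is counted is what the change of medium does to a pair's gap, not the error of the continuum model.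

Here the gap moves by 0.2 kcal/mol, which is within the allowance of 1.0 kcal/mol; the order of the two is called in the gas phase and too close to call in the conductor-like model of acetonitrile.

How often such an estimate holds was counted on some computed cases of the class; for further cases it may hold less often.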